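Faced with `[cH:8]1[cH:7][cH:5][n:1][n:3][cH:10]1.C[C:6](C1CC1)=[CH2:11]>>C[C@:6]1(C2CC2)[C@H:10]2[CH:8]=[CH:7][C@H:5]([N:1]=[N:3]2)[CH2:11]1`, the forecaster thought that the two ring carbons next to nitrogen would attack both ends of the alkene. The step drawn here, read from left to right, is a Diels-Alder reaction of an azine with an alkene or allene. Partner A is `[cH:8]1[cH:7][cH:5][n:1][n:3][cH:10]1`, which bears N1, N3, C5, C7, C8 and C10, and partner B is `[CH2:11]=[C:6](C)C1CC1`, which bears C6 and C11.

Read the drawing atom by atom. In the six-membered ring C5 is bonded to N1, N1 to N3 and N3 to C10, while C8 and C7 complete the ring on the other side. C6 carries a methyl group and a cyclopropyl group, and C11 is a bare methylene end. Two bonds form, C5-C11 and C10-C6, and these bridge the ring. C11-C6 drops to a single bond. N1-N3 rises to a double bond, and so does C8-C7.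

The forecaster reasoned that the two ring nitrogens pull electron density out of the ring. It judged the alkene with its methyl and cyclopropyl groups to be the relatively electron-rich side. The forecaster reasoned that C5 and C10 are equivalent in the free ring, so any difference between the new bonds would have to come from the alkene. The forecaster pictured C11 as an open methylene end that would be the readiest site of attack. It expected C6 to be the harder end because it carries both groups. The forecaster concluded that the step would be concerted but uneven, with C5-C11 short and C10-C6 clearly longer.

The forecaster argued that the ring would have to give up its aromatic character. The alkene was thought to be only weakly activated. Bringing two molecules together should add a further entropic price to the free energy. The forecaster judged that the distorted ring and one short bond beside one long bond would make the transition state central, midway between reactants and product.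

Now the calculation. The optimised saddle point has C5-C11 at 2.03 Å at the transition state. The forecast of 2.15 Å for C5-C11 came out 0.12 Å too long, which counts as a hit. At the other end of the alkene the computed structure has C10-C6 at 2.22 Å. The forecast of 2.55 Å for C10-C6 came out 0.33 Å too long. For scale, the product end of the path has C5-C11 at 1.56 Å at the product end of the path and C10-C6 at 1.58 Å.

Lengths tell one part of the story, and bond orders tell another. By bond order is meant the Wiberg bond order in the IAO basis, by charge the IAO charge, at B3LYP-D3(BJ)/def2-SVP. The two forming bonds appear as C5-C11 with a bond order of 0.49 at the transition state and C10-C6 with a bond order of 0.36. The bonds already present in the two molecules stand as N1-N3 with a bond order of 1.66, C8-C7 with a bond order of 1.63 and C11-C6 with a bond order of 1.39. Measured against the whole change, C5-C11 stands at 51% of its change in bond order, and C10-C6 stands at 39% of its change in bond order. On average the two forming bonds stand at 45% of their change in bond order. The blind forecast that the transition state would be central holds: the saddle point is central.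

That leaves the energy of the step. The level is PBE0-D3(BJ)/def2-TZVP//B3LYP-D3(BJ)/def2-SVP in the gas phase, the energies are given in free energy (low modes after Grimme, 1 atm) and a barrier is counted from the complex of the two partners, unless something else is named. The path has a single stage. Across the whole step the calculation has a reaction energy of -0.4 kcal/mol in free energy (low modes after Grimme, 1 atm) between the minima at the two ends of the path at PBE0-D3(BJ)/def2-TZVP//B3LYP-D3(BJ)/def2-SVP in the gas phase. For the climb itself it gives a barrier of 30.4 kcal/mol in free energy (low modes after Grimme, 1 atm) above the complex of the two partners at PBE0-D3(BJ)/def2-TZVP//B3LYP-D3(BJ)/def2-SVP in the gas phase. The blind forecast of 33.0 kcal/mol for the barrier in free energy (low modes after Grimme, 1 atm) above the complex of the two partners at PBE0-D3(BJ)/def2-TZVP//B3LYP-D3(BJ)/def2-SVP in the gas phase came out 2.6 kcal/mol too high.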